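Which bonds have to be made and broken in `C[C@@:2]1(CC#N)[CH2:1][O:7][C:3]1=O>>C[C:2](CC#N)=[CH2:1].O=[C:3]=[O:7]`, and how high is the barrier to that change?

As drawn, from left to right, this step is a loss of carbon dioxide from a beta-lactone ([2+2] cycloreversion to an alkene).

Let us take the bonds by their labels. Two bonds break: C2-C3 and C1-O7. Neither of the other two changes joins atoms that were apart: C2-C1 and O7-C3 are single bonds in the reactant, and each rises to a double bond.

Now read the reactant, `C[C@@:2]1(CC#N)[CH2:1][O:7][C:3]1=O`. Its ring has four members. Going round it, C2 is joined to C1, C1 to O7, O7 to C3, and C3 to C2. All four ring bonds change, two by breaking and two by rising to double bonds.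

Each ring atom has its own surroundings. C1 is a methylene carbon with two hydrogens. C2 is the substituted carbon: beyond its ring bonds it bears a methyl group and a cyanomethyl group, and as drawn it is a stereocentre of defined configuration. C3 is the carbonyl carbon, and it bears a doubly bonded oxygen outside the ring. O7 bears nothing beyond its two ring bonds. The methyl group and the cyano group keep all their bonds as drawn.

The ring is gone on the right-hand side, and two molecules stand in its place. New in `[CH2:1]=[C:2](C)CC#N` is the double bond C2-C1, with a methylene end at C1; C2 is a stereocentre no more. New in `O=[C:3]=[O:7]`, carbon dioxide, is the double bond O7-C3, so that C3 now bears two doubly bonded oxygens.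

B3LYP-D3(BJ)/def2-SVP, gas phase, for energies, geometries and harmonic frequencies alike; in this class one molecule passes through the saddle point, and both barriers count from the reactant at its lowest located minimum.

Vibrations keep half a quantum each even at absolute zero: the zero-point energy; its change on the way to the saddle point goes into the barrier.

A correction of -2.8 kcal/mol leads from 40.3 kcal/mol in electronic energy to 37.5 kcal/mol with zero-point energy.

170 reactions counted for the class: a median correction of -2.4 kcal/mol, four in five between -2.8 kcal/mol and -2.0 kcal/mol.

Among these reactions a correction of -2.4 kcal/mol brought the electronic barrier to the one with zero-point energy, within a margin of 0.4 kcal/mol, in at least four cases in five.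

40.3 kcal/mol less 2.4 kcal/mol leaves 37.9 kcal/mol; computed: 37.5 kcal/mol; the gap, 0.4 kcal/mol, lies inside the margin.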